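How close can a forecast made from the drawn structures alone come to the computed barrier and transition state of this step?

Start with what the forecaster had. It could see the structures, the bonds that change, the level and the medium, and it could see no number of the calculation. Here is the step as drawn: `C[C:4]1(C)C([CH:8]=[CH2:2])C(O)[C:9]1=O>>C[C:4]1(C)C2C(O)[C:9](=O)[CH2:2][CH:8]21`.

Read the left side first. The reactant has a four-membered ring. C9 is the carbonyl carbon and C4 carries two methyl groups. The ring carbon next to C9 bears the hydroxy group, and the ring carbon next to C4 bears the vinyl group, with C8 as its inner carbon and C2 as its end. Now the right side. C4-C9 is lost, C2-C9 is a new bond and C4-C8 is a new bond, while C8-C2 drops to a single bond. The product has a three-membered ring made of C4, C8 and the carbon that bore the vinyl group, fused to a five-membered ring that holds C9 and C2.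

From these structures the forecaster pictured a transition state with biradical character. It reasoned that the carbonyl at C9 and the fully substituted C4 would each stabilise a radical centre at the ends of the breaking bond. It thought that opening the four-membered ring would assist the breaking. It expected that closing a three-membered ring would pay back part of that gain, and it expected the barrier to reflect this balance. It expected C4-C9 to be stretched but still present at the transition state, and it expected C2-C9 to be long still. The forecaster concluded that the transition state would sit near the middle of the path.

Now the calculation, beginning with the height of the climb. The level is ωB97M-V/def2-TZVP//B3LYP-D3(BJ)/def2-SVP in the gas phase and the energies are given in electronic energy, unless something else is named; a barrier is counted from the minimum at the reactant end of the path. On the geometries optimised at B3LYP-D3(BJ)/def2-SVP, the saddle point's and those of the minima on both sides, the barrier in electronic energy above the minimum at the reactant end of the path in the gas phase comes to 80.9 kcal/mol at B3LYP-D3(BJ)/def2-SVP, 83.0 kcal/mol at M06-2X/def2-TZVP and 82.2 kcal/mol at ωB97M-V/def2-TZVP. The blind forecast of 38.0 kcal/mol for the barrier in electronic energy above the minimum at the reactant end of the path at ωB97M-V/def2-TZVP//B3LYP-D3(BJ)/def2-SVP in the gas phase was 44.2 kcal/mol too low. The same path carries a -18.0 kcal/mol reaction energy in electronic energy between the minima at the two ends of the path at ωB97M-V/def2-TZVP//B3LYP-D3(BJ)/def2-SVP in the gas phase.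

Next comes the saddle point itself. The calculation finds a single imaginary frequency of 793i cm-1, and the path has a single stage. Looking at that motion, of the stretching of the three forming and breaking bonds in the imaginary mode, C4-C9 makes up 63%.

Take the ring bond now. It enters with C4-C9 at 1.53 Å at the reactant end of the path, and the saddle point has C4-C9 at 1.98 Å at the transition state. The forecast of 2.15 Å for C4-C9 was 0.17 Å too long.

The new bond to the carbonyl carbon comes next. Its product value is C2-C9 at 1.53 Å at the product end of the path, and the optimised saddle point has C2-C9 at 1.68 Å at the transition state. The forecast of 2.25 Å for C2-C9 was 0.57 Å too long.

The remaining new bond shows C4-C8 at 2.13 Å and C4-C8 at 1.51 Å at the product end of the path.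

That leaves the question of where on the path the saddle point stands, and for this the lengths need a companion: bond orders are Wiberg bond orders in the IAO basis and charges are IAO charges, at B3LYP-D3(BJ)/def2-SVP. The structure has C2-C9 with a bond order of 0.71 at the transition state, C4-C9 with a bond order of 0.51 and C4-C8 with a bond order of 0.20. The vinyl carbon inside the ring being built has C8-C2 with a bond order of 1.24.

Two atoms are worth a look as well. The computed values are a charge of -0.13 e on C8 at the reactant end of the path and a charge of 0.04 e on C8 at the transition state. For the carbonyl carbon they are a charge of 0.36 e on C9 at the reactant end of the path and a charge of 0.30 e on C9 at the transition state.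

Now put the bonds on one scale. C2-C9 has covered 74% of the way to its product bond order. C4-C9 has covered 45% of the way to its product bond order. C4-C8 has covered 21% of the way to its product bond order. On average the three forming and breaking bonds stand at 46% of their change in bond order. The blind forecast that the transition state would be central holds: the saddle point is central.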